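Question: for the step `C[C:1]1=[CH:3][C:5](=O)[C@H:6]1C1CCCC1>>C/[C:1]([CH:3]=[C:5]=O)=[CH:6]\C1CCCC1`, how high is the barrier, where on the path does the transition state lie, and in how many stages does the path run?

Answer: start with what sits on the reacting atoms. C1 bears a methyl group and is doubly bonded to C3, which bears one hydrogen. C5 is the carbonyl carbon and bears the oxygen. C6 is the saturated carbon: it bears one hydrogen and a cyclopentyl group, and it is joined to both C1 and C5. The reactant thus holds a four-membered carbon ring with the carbonyl carbon as one of its members, and the cyclopentyl ring stands outside it as a substituent.

Now compare the two sides of the arrow. C5-C6 breaks, and no other connection between atoms is lost or made. C1-C6 rises to a double bond, C3-C1 drops to a single bond and C5-C3 rises to a double bond, so C5 ends up with two double bonds, one to C3 and one to the oxygen. C6 keeps its hydrogen and its cyclopentyl group, and C1 keeps its methyl group.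

The step drawn here, read from left to right, is an electrocyclic ring opening of a cyclobutenone to a vinylketene.

The structures alone allow a forecast. The carbonyl beside the breaking bond should make the opening relatively easy, and the forecaster argued that the forming ketene and the extended conjugation should lower the transition state. The forecaster guessed a figure for the barrier from this argument. The forecaster reasoned that the opening should release energy. It expected that release to pull the transition state toward the reactant side. It reasoned as well that the breaking bond would have to stretch before the pi system could reorganise, and it concluded that the transition state would be central. The forecaster pictured one concerted conrotatory event with a single transition state, and it expected no intermediate and no hidden second stage on the path.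

Now follow the path from the reactant end. What follows is electronic energy at B3LYP-D3(BJ)/def2-SVP in the gas phase wherever nothing else is named, with each barrier counted from the minimum at the reactant end of the path. The bond orders are of Wiberg's kind, in the IAO basis. The bond to look at throughout is C5-C6, the ring bond between the carbonyl carbon and the carbon that bears the cyclopentyl group. Take a point on the climb. 25% into the stretch of the path in which the bonds change, the electronic energy at B3LYP-D3(BJ)/def2-SVP in the gas phase stands at 16.9 kcal/mol above the minimum at the reactant end of the path; C5-C6 is 1.79 Å long (bond order 0.78).

Next comes the top of the climb. Where does it stand? The transition state lies at 57% of the stretch of the path in which the bonds change. And how high is it? The calculation arrives at a 26.2 kcal/mol barrier in electronic energy above the minimum at the reactant end of the path at B3LYP-D3(BJ)/def2-SVP in the gas phase. Beside it stands a 28.9 kcal/mol barrier in electronic energy above the minimum at the reactant end of the path at ωB97M-V/def2-TZVP//B3LYP-D3(BJ)/def2-SVP in the gas phase. On the height of the saddle point, the blind forecast of 28.0 kcal/mol for the barrier in electronic energy above the minimum at the reactant end of the path at B3LYP-D3(BJ)/def2-SVP in the gas phase came out 1.8 kcal/mol too high, which counts as a hit.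

Now the place of that saddle point on the path. For the breaking bond itself, C5-C6 is half changed at 53% of the stretch of the path in which the bonds change. The blind forecast that the transition state would be central holds: judged by how far the bond changes have come, the transition state is central.

What of the number of stages? The forecast that the path would run in one stage holds: the path runs in one stage.

Past the saddle point, the same ring bond is again the thing to read. 99% into the stretch of the path in which the bonds change, the electronic energy at B3LYP-D3(BJ)/def2-SVP in the gas phase stands at 15.3 kcal/mol above the minimum at the reactant end of the path; C5-C6 is 2.50 Å long (bond order 0.10). At 99% of that stretch the path is not yet at its end: the energy there lies 13.8 kcal/mol above the minimum at the product end of the path. The calculation assigns the step a reaction energy of 1.5 kcal/mol in electronic energy between the minima at the two ends of the path at B3LYP-D3(BJ)/def2-SVP in the gas phase.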